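Study note, one step to keep straight: `CCC[C:5](=[O:8])[CH:6]=[C:9]=[O:2].C[C:4](C(F)(F)F)=[O:10]>>CCC[C:5]1=[CH:6][C:9](=[O:2])[O:10][C@:4](C)(C(F)(F)F)[O:8]1`.

Bonds to make: O8-C4 and C9-O10. Bonds to break outright: none, as drawn. The rest is bookkeeping among the double bonds. O8-C5 drops to a single bond, C6-C9 drops to a single bond, C4-O10 drops to a single bond, and C5-C6 rises to a double bond. Quick count as a check: the left side has four double bonds, C5 to O8, C6 to C9, C9 to O2 and C4 to O10, and the right side has two, C5 to C6 and C9 to O2, plus the two new single bonds.

Now the atoms, one molecule at a time. In `CCC[C:5](=[O:8])[CH:6]=[C:9]=[O:2]`, C9 is the ketene carbon, with double bonds to C6 and O2. C6 carries one hydrogen and links C9 to C5. C5 carries the propyl chain and the double bond to O8. So O8, C5, C6 and C9 make a chain of four atoms, with an oxygen at one end and a carbon at the other. In `C[C:4](=[O:10])C(F)(F)F`, C4 carries a methyl group, a trifluoromethyl group and the double bond to O10, which gives a two-atom unit. Join the ends: O8 goes to C4, and C9 goes to O10. Walk round the product: O8, C5, C6, C9, O10, C4 and back to O8, six atoms in the ring. O2 stays outside that ring as the carbonyl oxygen on C9, and C9-O2 is drawn double on both sides. The propyl chain stays on C5 and the hydrogen stays on C6. C4 ends up with four different substituents, the methyl group, the trifluoromethyl group, O8 and O10, and the product is drawn with one configuration at that centre.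

What does the saddle point between these structures cost?

Each number in a solvent rests on single points at the gas-phase geometries, in electronic energy at B3LYP-D3(BJ)/def2-SVP, and is set against the gas phase; the barrier is counted from the complex of the two partners; up to 0.5 kcal/mol counts as about the same. The calculation finds a barrier of 7.2 kcal/mol in the gas phase for this step. In the conductor-like model acetonitrile raises the barrier by 0.4 kcal/mol and toluene raises it by 0.2 kcal/mol: both count as about the same as in the gas phase. In SMD acetonitrile lowers the barrier by 0.1 kcal/mol and toluene lowers it by 0.2 kcal/mol: both count as about the same as in the gas phase. The conductor-like model and SMD lie within 0.5 kcal/mol of each other in the barrier, for each solvent. The charges are IAO charges. The labelled atoms are, as drawn, the carbonyl oxygen O8 and its carbon C5, the ketene carbons C6 and C9 with the ketene oxygen O2, and the ketone carbon C4 with its oxygen O10; at them O8-C4 and C9-O10 form, O8-C5, C6-C9 and C4-O10 drop to single bonds, and C5-C6 rises to a double bond. The labelled atoms bear about as much charge, whatever its sign, at the transition state as at the reactant end of the path. Take 100 steps computed alike whose labelled atoms bear about as much charge, signs aside, at the transition state: acetonitrile in the conductor-like model lowers the barrier in 47 of them, leaves it about the same in 35 and raises it in 18; this step is among the 35 with about the same barrier; in SMD acetonitrile leaves this step's barrier about the same.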